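Let us start with what the drawing of `O[c:3]1[cH:8][nH][o:4][c:9]1=[O:6]` tells us. We have a five-membered ring. C3 carries a hydroxyl group and sits between C8 and C9. C8 bears one hydrogen and is bonded to the ring nitrogen, which has a hydrogen of its own. That nitrogen is bonded to O4, and O4 is bonded to C9, the carbonyl carbon whose exocyclic oxygen is O6.

Now the product, `O[C:3]([CH:8]1N[O:4]1)=[C:9]=[O:6]`. O4 is still on the nitrogen, yet its carbon partner has changed. C9-O4 breaks and C8-O4 forms, so O4 moves from one neighbour of C3 to the other. C8, the nitrogen and O4 now make a three-membered ring, and C9 is left outside it as the middle atom of a chain running from C3 to O6. C3-C8 drops to a single bond, and C9-C3 rises to a double bond. At the saddle point the reacting atoms O4, C9, C3 and C8 form a ring of four atoms.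

What does it cost to pass through that four-atom ring? And how much does the answer move when we keep the structures and change only the level? Before any energy goes on the board we fix our convention: unless something else is named, an energy here is an electronic energy at B3LYP-D3(BJ)/def2-SVP in the gas phase, and a barrier is counted from the minimum at the reactant end of the path.

For the climb itself, with the saddle point and the minima on both sides kept as optimised at B3LYP-D3(BJ)/def2-SVP, the barrier in electronic energy above the minimum at the reactant end of the path in the gas phase comes to 87.9 kcal/mol at B3LYP/def2-SVP, 91.2 kcal/mol at M06-2X/def2-TZVP, 87.4 kcal/mol at ωB97M-V/def2-TZVP and 88.3 kcal/mol at B3LYP-D3(BJ)/def2-SVP.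

How do the end points lie relative to each other? On the geometry's own level the calculation gives a reaction energy of 60.4 kcal/mol in electronic energy between the minima at the two ends of the path at B3LYP-D3(BJ)/def2-SVP in the gas phase. Taking the dispersion term away, we get a reaction energy of 59.6 kcal/mol in electronic energy between the minima at the two ends of the path at B3LYP/def2-SVP//B3LYP-D3(BJ)/def2-SVP in the gas phase. Next the calculation gives a reaction energy of 54.7 kcal/mol in electronic energy between the minima at the two ends of the path at M06-2X/def2-TZVP//B3LYP-D3(BJ)/def2-SVP in the gas phase. Then comes a reaction energy of 55.7 kcal/mol in electronic energy between the minima at the two ends of the path at ωB97M-V/def2-TZVP//B3LYP-D3(BJ)/def2-SVP in the gas phase.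

Now the shifts of the barrier, in the same order. For the dispersion term, at B3LYP-D3(BJ)/def2-SVP, in electronic energy, the D3(BJ) dispersion term moves the barrier, counted from the minimum at the reactant end of the path, by 0.4 kcal/mol, which counts as about the same. For the next functional, going from B3LYP-D3(BJ)/def2-SVP to M06-2X/def2-TZVP//B3LYP-D3(BJ)/def2-SVP, in electronic energy in the gas phase, raises the barrier, counted from the minimum at the reactant end of the path, by 2.9 kcal/mol. And for the remaining one, going from B3LYP-D3(BJ)/def2-SVP to ωB97M-V/def2-TZVP//B3LYP-D3(BJ)/def2-SVP, in electronic energy in the gas phase, moves the barrier, counted from the minimum at the reactant end of the path, by 1.0 kcal/mol, which counts as about the same.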